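`O=[c:9]1[o:3][n:1][c:7](-[c:8]2ccccn2)[o:5]1>>O=[C:9]=[O:3].c1cc[c:8]([N:1]=[C:7]=[O:5])nc1`

`N#Cc1cc[c:8](-[c:7]2[n:1][o:3][c:9](=O)[o:5]2)cc1>>N#Cc1cc[c:8]([N:1]=[C:7]=[O:5])cc1.O=[C:9]=[O:3]`

Read from left to right, both reactions drawn here are of one class: each is a loss of carbon dioxide from a dioxazolone to an isocyanate (the Lossen type).

One thing changes between the two structures: the group on C7, a 2-pyridyl ring in the 2-pyridyl member and a 4-cyanophenyl ring in the 4-cyanophenyl member. The rest of each reactant is the same dioxazolone, a five-membered ring. Going round it: C9 carries the carbonyl oxygen outside the ring and is bonded to O3, O3 to N1, N1 by a double bond to C7, C7 to O5, and O5 back to C9. Both reactions run the same way as drawn: C8-N1 forms, while C8-C7, N1-O3 and C9-O5 break. Then C7-O5 rises to a double bond, and O3-C9 rises to a double bond too. The changed group sits right on the reacting atoms: C8, its ring carbon attached to C7, is an atom that loses one bond and gains another. In the 2-pyridyl member the ring nitrogen is bonded directly to C8. In the 4-cyanophenyl member C8 belongs to a benzene ring, and the cyano group stands para to it, three ring bonds away. Products: carbon dioxide, from C9, O3 and the outside oxygen, and an isocyanate, with C8 on N1 and the chain N1, C7, O5.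

A barrier means, for both members, the height above the reactant at its lowest located minimum; no structure is optimised anew for the other kind of energy: geometries and harmonic frequencies are those of B3LYP-D3(BJ)/def2-SVP; the barriers are told at B3LYP-D3(BJ)/def2-SVP, in the gas phase, all of them; two barriers that lie 1.0 kcal/mol or less apart count as too close to call; for the free energies every molecule counts as an ideal gas at 1 atm and 298.15 K. In electronic energy one finds a barrier of 41.5 kcal/mol for the 2-pyridyl member and of 42.6 kcal/mol for the 4-cyanophenyl member; between the two lies a gap of 1.1 kcal/mol, the 2-pyridyl member being the lower. The 2-pyridyl member comes to a barrier of 37.2 kcal/mol in free energy, the 4-cyanophenyl member to one of 37.9 kcal/mol: 0.7 kcal/mol apart, and so too close to call. From electronic energy to free energy the 2-pyridyl member's barrier moves by -4.3 kcal/mol and the 4-cyanophenyl member's by -4.7 kcal/mol; the gap between the two, counted as the 4-cyanophenyl member's barrier less the 2-pyridyl member's, changes from +1.1 kcal/mol to +0.7 kcal/mol, by 0.4 kcal/mol. Across 269 counted pairs of 190 reactions in this class, a single barrier moves by a median of 4.3 kcal/mol, the gap of a pair by a median of 0.2 kcal/mol, signs left aside; eight of ten gaps keep within 0.5 kcal/mol; among the 63 pairs with a called gap in electronic energy the order is the same in free energy for 36, the other way round for none and too close to call for 27; this pair is one of those counted. With a further pair of the class in view, the gap in free energy is usually found within 0.5 kcal/mol of the gap in electronic energy; the barriers themselves move at least twice as far: 4.3 kcal/mol in the median against 0.2 kcal/mol; these numbers are on the change of the kind of energy alone, not on how true the harmonic treatment is. This pair's own move of the gap, 0.4 kcal/mol, lies within the 0.5 kcal/mol of eight in ten; the 2-pyridyl member has the lower barrier in electronic energy; in free energy the two are too close to call.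

How often such an estimate holds was counted on some computed cases of the class; for further cases it may hold less often.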